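The hydrogen member is `[CH:5]#[N+:6][O-:8].CO[C:9]1=[CH:7]C(=O)CCC1>>CO[C@@:9]12CCCC(=O)[C@@H:7]1[O:8][N:6]=[CH:5]2`, and the chloro member is `Cl[C:5]#[N+:6][O-:8].CO[C:9]1=[CH:7]C(=O)CCC1>>CO[C@@:9]12CCCC(=O)[C@@H:7]1[O:8][N:6]=[C:5]2Cl`. The two reactions drawn here belong to one class: read from left to right, each is a 1,3-dipolar cycloaddition of a nitrile oxide to an alkene.

The alkene partner stays the same in both reactions: `CO[C:9]1=[CH:7]C(=O)CCC1`, a six-membered carbocycle with a ketone, whose ring double bond joins C9 and C7. C9 carries a methoxy group, and C7 carries one hydrogen and is bonded to the ketone carbon. The nitrile oxide supplies a chain of three atoms, C5, N6 and O8, with a triple bond between C5 and N6, a formal positive charge on N6 and a formal negative charge on O8. In both reactions two bonds form, C5-C9 and O8-C7, and no bond is drawn as breaking. C9-C7 drops to a single bond, and C5-N6 is drawn as a double bond in the products. The one group that differs stands on C5: a hydrogen atom in the hydrogen member, a chlorine atom in the chloro member. C5 gains a bond in the reaction, which places the changed group directly on a reacting atom. The products are `CO[C@:9]12[CH:5]=[N:6][O:8][C@H:7]1C(=O)CCC2` and `CO[C@@:9]12CCCC(=O)[C@@H:7]1[O:8][N:6]=[C:5]2Cl`, in the order of the members: each is a bicycle in which a five-membered ring of C5, N6, O8, C7 and C9 shares the atoms C7 and C9 with the six-membered ketone ring.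

One set of geometries, from B3LYP-D3(BJ)/def2-SVP, serves both levels; two barriers that lie 1.0 kcal/mol or less apart count as too close to call; the zero of both barriers is the separated molecules; the barriers are told in electronic energy, in the gas phase.

At B3LYP-D3(BJ)/def2-SVP the calculation gives 18.7 kcal/mol for the hydrogen member and 10.4 kcal/mol for the chloro member; between the two lies a gap of 8.3 kcal/mol, the chloro member being the lower.

For the hydrogen member the barrier at B3LYP-D3(BJ)/def2-TZVP is 21.4 kcal/mol, for the chloro member it is 13.5 kcal/mol; the gap is 7.9 kcal/mol, and the lower barrier is the chloro member's.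

With the change of level the hydrogen member's barrier moves by +2.7 kcal/mol and the chloro member's by +3.1 kcal/mol; with its sign, as the chloro member's barrier less the hydrogen member's, the gap reads -8.3 kcal/mol and then -7.9 kcal/mol: a move of 0.4 kcal/mol.

For the 781 pairs counted in this class, which 884 reactions make up, 2.8 kcal/mol is the median size of a barrier's move and 0.3 kcal/mol that of a gap's; eight of ten gaps move by 0.7 kcal/mol or less; counted over the 445 pairs whose gap is called at B3LYP-D3(BJ)/def2-SVP: the same order at B3LYP-D3(BJ)/def2-TZVP in 378, the other order in none, too close to call in 67; this pair is one of those counted.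

As for a further pair of this class, the gap at B3LYP-D3(BJ)/def2-SVP carries over to B3LYP-D3(BJ)/def2-TZVP as it is, within 0.7 kcal/mol in eight cases of ten; the barriers themselves move at least twice as far: 2.8 kcal/mol in the median against 0.3 kcal/mol; these numbers leave aside how near either level comes to the truth.

For this pair the gap's move is 0.4 kcal/mol: within the 0.7 kcal/mol of eight in ten; the pair's order holds: the chloro member has the lower barrier at B3LYP-D3(BJ)/def2-SVP and at B3LYP-D3(BJ)/def2-TZVP.

How often such an estimate holds was counted on some computed cases of the class; for further cases it may hold less often.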